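Read from the left of `CN(C)C(=O)[CH:1]=[N+:9]=[N-:5].NC(=O)[CH:4]=[CH2:8]>>CN(C)C(=O)[C@@H:1]1[N:9]=[N:5][CH2:8][C@@H:4]1C(N)=O`, a dimethylamide group sits on C1 and a primary amide group sits on C4.

As drawn, from left to right, this step is a 1,3-dipolar cycloaddition of a diazo compound to an alkene.

What does each molecule bring to the reaction? The diazo compound `CN(C)C(=O)[CH:1]=[N+:9]=[N-:5]` brings a chain of three reacting atoms: C1, N9 and N5. C1 bears one hydrogen and the carbonyl carbon of the dimethylamide group. N9, in the middle of the chain, carries a formal positive charge, and N5, at its end, carries a formal negative charge and no substituent. The alkene `[CH2:8]=[CH:4]C(N)=O` brings two reacting atoms. C4 bears one hydrogen and the carbonyl carbon of the primary amide group, and C8 is a methylene end with two hydrogens.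

Which atoms become joined? The two ends of the chain meet the two alkene carbons: C1 meets C4, and N5 meets C8. Two bonds form, C1-C4 and N5-C8. At the saddle point the reacting atoms form a ring of five atoms.

What becomes of the bonds already present? C1-N9 drops to a single bond, and C4-C8 drops to a single bond.

What is new in the product? The molecule `CN(C)C(=O)[C@@H:1]1[N:9]=[N:5][CH2:8][C@@H:4]1C(N)=O` holds a ring of five atoms, closed by the two new bonds, with a double bond between N9 and N5 and no formal charges. C1 and C4, now neighbours in the ring, each keep one hydrogen and their amide group, and both are drawn as stereocentres. C8 is now a ring methylene bound to N5.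

Electronic energies in the gas phase, barriers from the separated molecules; both levels on geometries from B3LYP-D3(BJ)/def2-SVP. The barrier of this step: 15.3 kcal/mol at M06-2X/def2-TZVP; 14.2 kcal/mol at ωB97M-V/def2-TZVP; the move, -1.1 kcal/mol. The class's own record, 633 steps computed alike: a median move of -1.5 kcal/mol, eight of ten from -2.0 kcal/mol to -0.9 kcal/mol: this step lies inside that span. What to allow for on a next step of this class computed alike: 0.6 kcal/mol around the barrier at M06-2X/def2-TZVP with the class's median added, as in eight of ten or more of these steps. For this step too the sum came within the allowance: 13.8 kcal/mol, 0.4 kcal/mol from its barrier at ωB97M-V/def2-TZVP.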